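Which bonds have to be made and broken in `CS[C:5](=[S:7])[O:1][CH2:4][CH2:8]c1ccc(C)cc1>>CS[C:5]([SH:7])=[O:1].Cc1ccc([CH:8]=[CH2:4])cc1`, and what stands on each side of the step?

As drawn, from left to right, this step is a Chugaev elimination.

The bond to make is H8-S7, and the bonds to break are H8-C8 and C4-O1. On the left stands one molecule, `CS[C:5](=[S:7])[O:1][CH2:4][CH2:8]c1ccc(C)cc1`. Its central carbon, C5, has three neighbours: the sulfur of a methylthio group, the thione sulfur S7, and the oxygen O1. O1 is bonded to the methylene carbon C4. C4 is bonded to C8, a carbon that holds H8 and a second hydrogen and bears a para-tolyl ring. H8 passes from C8 to S7. On the right stand two molecules. One is `CS[C:5](=[O:1])[SH:7]`, a thiol in which S7 carries the former H8, C5 is a carbonyl carbon with O1 as its oxygen, and the methylthio group sits on C5. The other is `[CH2:4]=[CH:8]c1ccc(C)cc1`, para-methylstyrene, in which C8 bears the para-tolyl ring and one hydrogen, and C4 is a methylene end. C8-C4 rises to a double bond. O1-C5 rises to a double bond. C5-S7 drops to a single bond.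

The energies are electronic, in the gas phase; the geometries come from B3LYP-D3(BJ)/def2-SVP and stay the same at both levels; reaction energies are differences between the separate, relaxed molecules of the two sides. This step's reaction energy is 12.2 kcal/mol at B3LYP-D3(BJ)/def2-SVP and 11.6 kcal/mol at ωB97M-V/def2-TZVP: a shift of -0.6 kcal/mol. For this class (148 counted steps), the median shift is -2.2 kcal/mol and eight of ten fall between -3.2 kcal/mol and -0.7 kcal/mol; this step is among those counted and lies over that span. Given a further step of the class, the reaction energy at ωB97M-V/def2-TZVP is estimated as the one at B3LYP-D3(BJ)/def2-SVP less 2.2 kcal/mol; 1.5 kcal/mol is the margin, that span's farthest reach from its median; the margin tells how well the one level can stand in for the other in this class, not how accurate either is. Worked on this step, 12.2 kcal/mol less 2.2 kcal/mol makes 10.0 kcal/mol, against 11.6 kcal/mol at ωB97M-V/def2-TZVP, 1.6 kcal/mol away, outside the margin.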